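`C[C:7]1=[C:9](c2cccc(F)c2)[C@@H:6]2CC[C@H:4]1[C:2]2=[O:3]>>C[C:7]1=[CH:4]CC[CH:6]=[C:9]1c1cccc(F)c1.[C-:2]#[O+:3]`

`C[C:7]1=[C:9](C=O)[C@H:6]2CC[C@@H:4]1[C:2]2=[O:3]>>C[C:7]1=[CH:4]CC[CH:6]=[C:9]1C=O.[C-:2]#[O+:3]`

Read from left to right, both reactions drawn here are of one class: each is a cheletropic loss of carbon monoxide from a cyclic ketone to a diene.

What stays the same in the 3-fluorophenyl member and the formyl member is the skeleton. Each starting ketone is a six-membered carbon ring spanned by a one-carbon bridge that carries the carbonyl group. The bridge carbon is C2, O3 is its oxygen, and C2 is bonded to the two bridgehead carbons, C4 and C6. On one side, two methylene groups link the bridgeheads. On the other side stands the double bond between C7 and C9, with C7 joined to C4 and C9 joined to C6. C7 carries a methyl group in both members.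

In both reactions two bonds break, C6-C2 and C4-C2, and C2 leaves with O3 as carbon monoxide. In the ring that stays behind, C6-C9 rises to a double bond, C7-C4 rises to a double bond, and C9-C7 drops to a single bond; in the carbon monoxide that leaves, C2-O3 rises to a triple bond.

The one group that is changed sits on C9: a 3-fluorophenyl ring in the 3-fluorophenyl member, a formyl group in the formyl member. Neither breaking bond ends on C9, but C9 is an atom of the rearranging double bonds, and it stands next to C6, an end of the breaking bond C6-C2.

The products are carbon monoxide and a cyclohexadiene that carries the methyl group on C7 and the varied group on C9.

The numbers compared are electronic energies at B3LYP-D3(BJ)/def2-SVP; the geometries come from the gas phase for both media; which barrier is the lower is said only for gaps over 1.0 kcal/mol; for either member a barrier is the height above the reactant at its lowest located minimum.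

The barriers in the gas phase are 36.5 kcal/mol for the 3-fluorophenyl member and 34.3 kcal/mol for the formyl member; the gap is 2.2 kcal/mol, and the lower barrier is the formyl member's.

In a conductor-like polarizable continuum model of toluene the calculation gives 37.7 kcal/mol for the 3-fluorophenyl member and 35.8 kcal/mol for the formyl member; between the two lies a gap of 1.9 kcal/mol, the formyl member being the lower.

The barriers move by +1.2 kcal/mol for the 3-fluorophenyl member and by +1.5 kcal/mol for the formyl member between the gas phase and the conductor-like model of toluene; the gap between the two, counted as the formyl member's barrier less the 3-fluorophenyl member's, changes from -2.2 kcal/mol to -1.9 kcal/mol, by 0.3 kcal/mol.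

Among 320 counted pairs that 264 reactions of the class form, the sizes of the moves have these medians: 1.1 kcal/mol for a barrier, 0.1 kcal/mol for a gap; for eight of ten gaps the move is 0.3 kcal/mol or less; of the 131 pairs whose gap is called in the gas phase, the order is kept in the conductor-like model of toluene by 122, turned round by none and too close to call for 9; the count holds this pair too.

As for a further pair of this class, carry the gap over from the gas phase to the conductor-like model of toluene unchanged and allow 0.3 kcal/mol, which covers eight cases of ten; the barriers themselves move at least twice as far: 1.1 kcal/mol in the median against 0.1 kcal/mol; none of these numbers says how accurate the continuum model is.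

This pair's own move of the gap, 0.3 kcal/mol, lies within the 0.3 kcal/mol of eight in ten; the formyl member has the lower barrier in the gas phase and in the conductor-like model of toluene alike: the order holds.

How often such an estimate holds was counted on some computed cases of the class; for further cases it may hold less often.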